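Before trusting any barrier, look at what reacts. In `CC[C:8]#[N+:7][CH2-:1]` the methylene carbon C1 carries the formal negative charge, N7 beside it the positive one, and C8 is triply bonded to N7 and bears an ethyl group. In `COC[CH:9]=[CH2:3]` the alkene has an unsubstituted methylene end, C3, and an inner carbon, C9, which bears a methoxymethyl group. The product `CC[C:8]1=[N:7][CH2:1][CH2:3][C@H:9]1COC` tells which atoms meet. C8-C9 forms and C1-C3 forms, so the two substituted carbons become neighbours. The ring as drawn in the product has five members, C1, C3, C9, C8 and N7. C9-C3 drops to a single bond, and C8-N7 drops from a triple to a double bond. C9 ends up as a stereocentre, with the methoxymethyl group next to the ethyl-bearing carbon.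

What has to be known about the climb to that ring closure? A height, certainly, but a height at which level, and counted from where? The convention comes before any number: energies are given in electronic energy at B3LYP-D3(BJ)/def2-SVP in the gas phase, unless something else is named, and a barrier is counted from the separated molecules. The saddle point and the minima on both sides were optimised at that same level; each further level is a single point on those geometries.

A sceptic's next question is how firmly the number stands once the level is exchanged. What does each exchange do to the barrier? Take the three other levels one after another. With the Minnesota-type level, going from B3LYP-D3(BJ)/def2-SVP to M06-2X/6-31G(d)//B3LYP-D3(BJ)/def2-SVP, in electronic energy in the gas phase, moves the barrier, counted from the separated molecules, by 0.3 kcal/mol, which counts as about the same. Next in line, going from B3LYP-D3(BJ)/def2-SVP to PBE0-D3(BJ)/def2-SVP//B3LYP-D3(BJ)/def2-SVP, in electronic energy in the gas phase, moves the barrier, counted from the separated molecules, by 0.7 kcal/mol, which counts as about the same. For the level with the triple-zeta basis set, going from B3LYP-D3(BJ)/def2-SVP to ωB97M-V/def2-TZVP//B3LYP-D3(BJ)/def2-SVP, in electronic energy in the gas phase, raises the barrier, counted from the separated molecules, by 3.4 kcal/mol.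

Shifts are differences; what are the heights themselves? In the same order of levels, the barrier in electronic energy above the separated molecules in the gas phase, always with the saddle point and the minima on both sides as optimised at B3LYP-D3(BJ)/def2-SVP, comes to 1.5 kcal/mol at B3LYP-D3(BJ)/def2-SVP, 1.7 kcal/mol at M06-2X/6-31G(d), 0.8 kcal/mol at PBE0-D3(BJ)/def2-SVP and 4.9 kcal/mol at ωB97M-V/def2-TZVP.

One question remains: where does the product lie relative to the two separate reactants, and what does each level say of it? The geometry's own level yields a -73.5 kcal/mol reaction energy in electronic energy between the separate, relaxed molecules of the two sides at B3LYP-D3(BJ)/def2-SVP in the gas phase. The second level in the series has a -83.4 kcal/mol reaction energy in electronic energy between the separate, relaxed molecules of the two sides at M06-2X/6-31G(d)//B3LYP-D3(BJ)/def2-SVP in the gas phase. From the third comes a -83.4 kcal/mol reaction energy in electronic energy between the separate, relaxed molecules of the two sides at PBE0-D3(BJ)/def2-SVP//B3LYP-D3(BJ)/def2-SVP in the gas phase. The fourth level assigns the ring closure a -79.1 kcal/mol reaction energy in electronic energy between the separate, relaxed molecules of the two sides at ωB97M-V/def2-TZVP//B3LYP-D3(BJ)/def2-SVP in the gas phase.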